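How high is the barrier of the step below, and what does its transition state look like?

The forecaster could see the structures, the bonds that change, the level and the medium, and it could see no number of the calculation. The step as drawn is `CC[S@:5]([CH2:1][CH3:2])=[N:7]S(=O)(=O)CC(=O)OC>>[CH2:2]=[CH2:1].CC[S:5][NH:7]S(=O)(=O)CC(=O)OC`. As drawn, from left to right, this step is a syn elimination of a sulfilimine over five centres, the nitrogen taking the beta hydrogen, giving an alkene and a sulfenamide.

In the reactant, S5 carries two ethyl groups and a double bond to N7. One of these ethyl groups is made of C1 and C2: C1 is bonded to S5, and H2 is bonded to C2. N7 bears a sulfonyl group, and a methyl ester stands further out on that group's chain. The drawing demands that H2-N7 forms, and that H2-C2 and C1-S5 break. C1 and C2 leave as the alkene, and S5 stays bonded to N7, which now holds the former H2.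

The forecaster reasoned that the sulfonyl group should weaken N7 as an internal base and raise the barrier. It reasoned that the same group should stabilise the negative character arriving on N7. The forecaster argued that the sulfur-nitrogen bond would gain single-bond character as sulfur lost its alkyl group. The forecaster thought the ester too remote to matter much. It assumed no special driving force from the unsubstituted alkene. The forecaster judged the transfer of H2 geometrically comfortable, with the long bonds at S5 giving it room. The forecaster inferred its barrier from this balance, with N7 a willing acceptor of hydrogen. The forecaster expected C1-S5 to be stretched beyond its normal length at the transition state. It expected H2-C2 to be only partly broken, with H2 already close to N7. The forecaster reasoned that bond breaking should be equally advanced in both coordinates, and it concluded that the transition state should be central.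

The calculation locates a saddle point with a single imaginary frequency of 818i cm-1, and the path has a single stage. The setting, unless another is named: electronic energy, ωB97M-V/def2-TZVP//B3LYP-D3(BJ)/def2-SVP, the gas phase, with a barrier measured from the reactant at its lowest located minimum. The drawn step carries a reaction energy of 6.6 kcal/mol at ωB97M-V/def2-TZVP//B3LYP-D3(BJ)/def2-SVP in the gas phase, in electronic energy, between the separate, relaxed molecules of the two sides. For the climb to the saddle point, level after level on the same structures (the saddle point and the minima on both sides, from B3LYP-D3(BJ)/def2-SVP), the barrier in electronic energy above the reactant at its lowest located minimum in the gas phase reads 22.0 kcal/mol at B3LYP-D3(BJ)/def2-SVP, 31.7 kcal/mol at M06-2X/def2-TZVP, 30.1 kcal/mol at PBE0-D3(BJ)/def2-TZVP, 28.2 kcal/mol at ωB97X-D/6-311+G(d,p) and 33.1 kcal/mol at ωB97M-V/def2-TZVP. The blind forecast of 28.0 kcal/mol for the barrier in electronic energy above the reactant at its lowest located minimum at ωB97M-V/def2-TZVP//B3LYP-D3(BJ)/def2-SVP in the gas phase came out 5.1 kcal/mol too low.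

Now the geometry. The breaking bond to sulfur appears with C1-S5 measuring 1.83 Å at the reactant end of the path and C1-S5 measuring 2.42 Å at the transition state. The forecast of 2.30 Å for C1-S5 came out 0.12 Å too short, which counts as a hit. The bond from carbon to the migrating hydrogen appears with H2-C2 measuring 1.10 Å at the reactant end of the path and H2-C2 measuring 1.29 Å at the transition state. On this bond, the forecast of 1.40 Å for H2-C2 came out 0.11 Å too long. The new bond to nitrogen stands with H2-N7 measuring 1.41 Å, against H2-N7 measuring 1.03 Å at the product end of the path. The four atoms H2, C2, C1 and S5 lie with an angle H2-C2-C1-S5 of -1° at the transition state.

The bond orders are of Wiberg's kind, in the IAO basis and the charges are IAO charges, at B3LYP-D3(BJ)/def2-SVP. The saddle point has H2-C2 with a bond order of 0.52 at the transition state and H2-N7 with a bond order of 0.36. Beside them stand C1-S5 with a bond order of 0.41 and C2-C1 with a bond order of 1.39. The bond order of H2-C2 at the transition state, 0.52, is larger than that of C1-S5, 0.41. S5 carries a charge of 0.85 e on S5 at the reactant end of the path and a charge of 0.48 e on S5 at the transition state. C1 carries a charge of -0.34 e on C1 at the reactant end of the path and a charge of -0.21 e on C1 at the transition state.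

Along the path H2-C2 and H2-N7 change together, and H2-C2 and H2-N7 are about equally far along at the transition state. H2-N7 has made 41% of its change in bond order at the transition state, and H2-C2 has made 45% of its change in bond order. C1-S5 has made 55% of its change in bond order. The three forming and breaking bonds have made 47% of their change in bond order on average. As to the look of the transition state, the blind forecast that the transition state would be central holds: this is a central transition state.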